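`C/[N+:2]([CH2-:8])=[CH:5]/C.C[CH:7]=[CH2:9]>>C[N:2]1[CH2:8][CH2:9][C@H:7](C)[C@@H:5]1C`

`C/[N+:2]([CH2-:8])=[CH:5]/C.FC(F)(F)[CH:7]=[CH2:9]>>C[N:2]1[CH2:8][CH2:9][C@H:7](C(F)(F)F)[C@@H:5]1C`

One class holds both reactions shown: taken from left to right as drawn, either one is a 1,3-dipolar cycloaddition of an azomethine ylide to an alkene.

The azomethine ylide on the left-hand side is the same in the methyl member and the trifluoromethyl member. Its N2 carries a methyl group, is double-bonded to C5, which bears a methyl group of its own, and is singly bonded to C8, a methylene end. N2 has the formal positive charge and C8 the formal negative one. Beside the ylide stands an alkene with a double bond between C7 and C9, and C9 is a methylene end. The right-hand side of each reaction is one neutral molecule with a ring of five atoms: N2, C8, C9, C7 and C5. Two bonds form, C5-C7 and C8-C9. C5-N2 drops to a single bond, and C7-C9 drops to a single bond. The formal charges on N2 and C8 are gone. One group is changed between the two reactions: the methyl member has a methyl group on C7, and the trifluoromethyl member has a trifluoromethyl group there. On the left-hand side this group sits on C7 as an alkene carbon. On the right-hand side it sits on C7 as a ring carbon bonded to C5 and C9. Either way, it stands directly on an atom whose bonds change.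

What is compared throughout is the electronic reaction energy at B3LYP-D3(BJ)/def2-SVP; structures are not part of the comparison: reactants and products are the gas-phase ones in both media; for both members the reaction energy is taken between the separate, relaxed molecules of the two sides, right-hand side less left-hand side; lower means further towards the negative; at 1.0 kcal/mol or less apart, two reaction energies are too close to call.

The methyl member has a reaction energy of -65.7 kcal/mol in the gas phase, the trifluoromethyl member one of -70.1 kcal/mol: a difference of 4.4 kcal/mol, and the trifluoromethyl member lies lower.

Taken in a conductor-like polarizable continuum model of toluene, the reaction energy is -64.2 kcal/mol in the methyl member's case and -68.8 kcal/mol in the trifluoromethyl member's: a difference of 4.6 kcal/mol, and the trifluoromethyl member lies lower.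

On paper, the trifluoromethyl member's reaction forwards and the methyl member's backwards add up to an exchange, whose energy is the trifluoromethyl member's reaction energy less the methyl member's.

Putting the conductor-like model of toluene in place of the gas phase shifts the methyl member's reaction energy by +1.5 kcal/mol and the trifluoromethyl member's by +1.3 kcal/mol; that takes the difference from -4.4 kcal/mol to -4.6 kcal/mol: a change of 0.2 kcal/mol.

The count for this class covers 381 pairs built from 354 reactions: the median shift of a reaction energy is 2.3 kcal/mol in size, the median change of a difference 0.3 kcal/mol; eight in ten differences change by 0.5 kcal/mol or less; of 298 pairs with a lower member in the gas phase, that member is still the lower in the conductor-like model of toluene in 288, the other one in none, and the call is too close in 10; this pair is part of that count.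

For one more pair from the class, take the difference as it stands in the gas phase and use that value in the conductor-like model of toluene: eight pairs out of ten stay within 0.5 kcal/mol; of the 298 ranked pairs the ranking survives in 288; for a single reaction energy the median shift is 2.3 kcal/mol, two times the difference's 0.3 kcal/mol or more; what is measured is the change of medium, not the error of the continuum model.

For this pair the rule is off by 0.2 kcal/mol, a miss within the 0.5 kcal/mol that covers eight pairs in ten; the trifluoromethyl member stays the lower member, in the gas phase and in the conductor-like model of toluene.

How often such an estimate holds was counted on some computed cases of the class; for further cases it may hold less often.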